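Both sides of this step hold the same molecule with the same bonds, drawn alike. Every ring stays whole. Every substituent stays on its atom. Here it is: `[Cl:1][c:10]1ccc[c:2]([F:7])[c:8]1-[c:3]1[c:6](N[CH2:9]C(C)C)c2c(nccn2)n[c:4]1[O:5]C`

I follow C3-C8, which joins a benzene ring to a pyridine ring fused with a pyrazine ring. The step is a biaryl-type turn through the plane. I note the pyridine nitrogen beside C4. I note that the nitrogen on C6 leads to a carbon holding H9 and an isopropyl group. Around C3-C8, C2 bears a fluorine, C10 bears a chlorine, C4 bears a methoxy group and C6 bears a nitrogen substituent. Going through the plane brings C4 past C10 and C6 past C2. Behind both energies and geometries stands a neural network potential named OrbMol v2.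

The forecaster saw only the drawing and the motion. It reasoned that groups on every flanking position would hold the start near perpendicular, with a tilt from the amine hydrogen leaning toward F7 and from uneven pushing on the Cl1 side. It judged the flat form with Cl1 passing O5 and F7 passing the amine nitrogen to be the gentler pairing, as the methyl of the methoxy group could point away and the amine hydrogen could turn toward F7. It still counted Cl1 against O5 as a severe contact, with lone pairs adding repulsion to the crowding. It thought the fused pyrazine ring and the branched alkyl group held the amine in place, leaving relief to splayed exocyclic bonds, a stretched C3-C8 and puckered rings. It rated the conjugation gained at planarity as minor against that strain. It then turned to comparable biaryls with every flanking position filled and settled on a barrier in their range.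

Now I leave the forecast and open the calculation. The potential stands in for ωB97M-V with def2-TZVPD. I take the geometry first. The twist of one ring against the other goes from about 70° before the turn to 9° at the saddle and to about 70° after the turn. For the twist at the start the guess stood at 80°, about 10° too wide. The torsion C4-C3-C8-C2 is -169° in the transition structure. C3-C8 stays at 1.48 Å throughout. The angle C6-C3-C8 reads 125° at the saddle point, against 125° before the turn and 124° after the turn. Then I walk around the rims of the rings. On the edge where C4 faces C10, the closest contact at the saddle point is O5···Cl1 at 2.70 Å. Where C6 passes C2, H9···F7 closes to 2.50 Å at the saddle point. I save the energy for last. Gas-phase electronic energy is meant, counted from the first minimum. The path tops out at a saddle point 34.2 kcal/mol above the start. One initial conformer stands behind the barrier. On the barrier the forecaster said 22.0 kcal/mol, which is 12.2 kcal/mol too low. The end lies at 0.3 kcal/mol against the start, which counts as level. A second flat form, C4 beside C2, was left out.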